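`O=[N+]([O-])c1ccc(C[C:3]#[CH:7])cc1.C[S:5][OH:4]`

Two carbons of the left-hand partner carry the reaction. C7 is the terminal alkyne carbon and bears one hydrogen. C3 is joined to C7 by the triple bond and bears a methylene group, which links it to a benzene ring with a nitro group in the para position. The nitrogen of that group is drawn with a positive formal charge and one of its oxygens with a negative one. In the other partner, S5 bears a methyl group and O4, and O4 bears H4. The reaction as drawn is `O=[N+]([O-])c1ccc(C[C:3]#[CH:7])cc1.C[S:5][OH:4]>>C[S@@:5](/[CH:7]=[CH:3]/Cc1ccc([N+](=O)[O-])cc1)=[O:4]`. As drawn, from left to right, this step is a syn addition of a sulfenic acid to an alkyne over five centres, giving the vinyl sulfoxide.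

Read from the two sides of the drawing, two bonds form, C3-H4 and C7-S5, and one breaks, O4-H4. C3-C7 is drawn triple on the left and double on the right, and S5-O4 single on the left and double on the right. On the right, C7 bears S5 and its original hydrogen, and C3 bears the former H4 and the methylene group. S5 has three neighbours there: the methyl carbon, O4 and C7. The ring and its nitro group are drawn alike on both sides.

For the energies that follow, the level is B3LYP-D3(BJ)/def2-SVP in the gas phase, the energies are given in electronic energy and a barrier is counted from the complex of the two partners, unless something else is named. By bond order is meant the Wiberg bond order in the IAO basis. Three atom pairs are the ones to look at on the path, H4 with C3, S5 with C7 and H4 with O4, and in the calculation the point at 3% of the stretch of the path in which the bonds change has an electronic energy at B3LYP-D3(BJ)/def2-SVP in the gas phase of 9.2 kcal/mol above the complex of the two partners, with 1.95 Å for C3-H4 (bond order 0.06), 2.76 Å for C7-S5 (0.08), 0.99 Å for O4-H4 (0.80).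

Where along this stretch does the transition state lie? The transition state comes at 45% of the stretch of the path in which the bonds change. Judged by how far the bond changes have come, the transition state is early. Do the two bonds at H4, O4-H4 and C3-H4, change one after the other or as a pair? Along the path O4-H4 and C3-H4 change together. O4-H4 and C3-H4 are about equally far along at the transition state. And where on the path does C7-S5 make its change? C7-S5 reaches half of its change at 46% of the stretch of the path in which the bonds change. The path has a single stage.

How high does the transition state stand? The climb comes to a 19.3 kcal/mol barrier above the complex of the two partners, in electronic energy at B3LYP-D3(BJ)/def2-SVP in the gas phase, beside a 22.2 kcal/mol barrier above the complex of the two partners, in electronic energy at ωB97M-V/def2-TZVP//B3LYP-D3(BJ)/def2-SVP in the gas phase. In the transition state the atoms to look at are H4, O4 and C3, and then C7 and S5: the point at 45% of the stretch of the path in which the bonds change has an electronic energy at B3LYP-D3(BJ)/def2-SVP in the gas phase of 19.3 kcal/mol above the complex of the two partners, with 1.47 Å for C3-H4 (bond order 0.34), 2.34 Å for C7-S5 (0.41), 1.15 Å for O4-H4 (0.53).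

The point at 45% of that stretch is not the path's end: its energy stands 34.6 kcal/mol above the minimum at the product end of the path. The step has a reaction energy that comes to -15.3 kcal/mol between the minima at the two ends of the path, in electronic energy at B3LYP-D3(BJ)/def2-SVP in the gas phase. Oxidised sulfur needs a larger basis than def2-SVP. B3LYP-D3(BJ)/def2-SVP puts this step's reaction energy too high: on the same geometries ωB97M-V/def2-TZVP gives -24.1 kcal/mol.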